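Two bonds have to form in `C/[CH:9]=[N+:3](/C)[O-:7].c1ccc([N:6]=[C:2]=[S:8])cc1>>C[C@H:9]1[N:3](C)[O:7]/[C:2](=[N:6]/c2ccccc2)[S:8]1`: C9-S8 and O7-C2. C9-N3 drops to a single bond, and S8-C2 drops to a single bond as well. In the first partner, C9 carries a methyl group and a hydrogen, N3 carries a methyl group and the formal positive charge, and O7 carries the formal negative charge. In the second partner, C2 stands between N6 and S8 with a double bond to each, and N6 carries the phenyl group. The product holds a five-membered ring of C9, N3, O7, C2 and S8, with N6 outside the ring, doubly bonded to C2.

As drawn, from left to right, this step is a 1,3-dipolar cycloaddition of a nitrone to an isothiocyanate. This way round at the carbon-sulfur double bond is one of several ways in which these two partners could add: at either double bond of the isothiocyanate group, and either way round at each; calculation alone does not settle which way such partners take in an experiment.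

What stands between the two sides? The calculation locates a saddle point, and five of the six labelled atoms form a ring there, with a bond that changes lying outside it. This saddle point and the minima on both sides were optimised at B3LYP-D3(BJ)/def2-SVP, and each other level here is a single point on those structures.

How high is the barrier, what separates the two sides in energy, and how far do these numbers differ from level to level? The level is B3LYP-D3(BJ)/def2-SVP in the gas phase, the energies are given in electronic energy and a barrier is counted from the separated molecules, unless something else is named. The saddle point stands at a barrier of 7.0 kcal/mol in electronic energy above the separated molecules at B3LYP-D3(BJ)/def2-SVP in the gas phase. Between the two sides lies a reaction energy that comes to -14.4 kcal/mol in electronic energy between the separate, relaxed molecules of the two sides at B3LYP-D3(BJ)/def2-SVP in the gas phase.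

What does PBE0-D3(BJ)/def2-SVP make of those structures? Its single points give a barrier of 5.2 kcal/mol in electronic energy above the separated molecules at PBE0-D3(BJ)/def2-SVP//B3LYP-D3(BJ)/def2-SVP in the gas phase. Going from B3LYP-D3(BJ)/def2-SVP to PBE0-D3(BJ)/def2-SVP//B3LYP-D3(BJ)/def2-SVP, in electronic energy in the gas phase, lowers the barrier, counted from the separated molecules, by 1.8 kcal/mol. For the two sides of the step there is a reaction energy that comes to -20.8 kcal/mol in electronic energy between the separate, relaxed molecules of the two sides at PBE0-D3(BJ)/def2-SVP//B3LYP-D3(BJ)/def2-SVP in the gas phase.

And ωB97X-D/def2-SVP? Here the saddle point comes out with a barrier of 8.4 kcal/mol in electronic energy above the separated molecules at ωB97X-D/def2-SVP//B3LYP-D3(BJ)/def2-SVP in the gas phase. Going from B3LYP-D3(BJ)/def2-SVP to ωB97X-D/def2-SVP//B3LYP-D3(BJ)/def2-SVP, in electronic energy in the gas phase, raises the barrier, counted from the separated molecules, by 1.4 kcal/mol. The two sides of the step are then separated by a reaction energy that comes to -18.3 kcal/mol in electronic energy between the separate, relaxed molecules of the two sides at ωB97X-D/def2-SVP//B3LYP-D3(BJ)/def2-SVP in the gas phase.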